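Read the drawing from the reacting atoms outward: `C/[CH:3]=[CH:5]/[CH2:6][SiH2:8]c1ccc(C(F)(F)F)cc1>>C[C@H:3]([CH:5]=[CH2:6])[SiH2:8]c1ccc(C(F)(F)F)cc1`. As drawn, from left to right, this step is a 1,3-silyl shift of an allylsilane.

Silicon, Si8, bears two hydrogens and a benzene ring, and that ring carries a trifluoromethyl group para to silicon. The fourth bond at Si8 goes to C6, a methylene carbon with two hydrogens of its own. C6 is joined to C5, the inner carbon of the alkene, which bears one hydrogen. C3 is the outer carbon of the alkene and bears one hydrogen and a methyl group. The double bond between C5 and C3 is drawn trans, with the methyl group and C6 on opposite sides of it. C3 has no bond to silicon in the reactant, and two carbons separate it from Si8 along the chain. The reacting atoms are therefore silicon and three carbons in a row, with the aryl group on silicon at one end and the methyl group on C3 at the other.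

Four bonds change. Si8-C6 breaks. Si8-C3 forms. C5-C3 drops to a single bond, and C6-C5 rises to a double bond. What is new in the product, `[CH2:6]=[CH:5][C@@H:3](C)[SiH2:8]c1ccc(C(F)(F)F)cc1`, is the silicon on C3. That carbon now bears silicon, the methyl group, one hydrogen and a vinyl group, and it is drawn as a stereocentre. C6 is now a bare methylene end of the vinyl group, with no silicon on it.

On geometries from B3LYP-D3(BJ)/def2-SVP throughout: electronic energies in the gas phase, with barriers from the reactant at its lowest located minimum. From B3LYP-D3(BJ)/def2-SVP to B3LYP-D3(BJ)/def2-TZVP this step's barrier goes from 48.8 kcal/mol to 47.4 kcal/mol: by -1.4 kcal/mol. Eight of ten of the 34 steps of its class computed alike show a move between -1.6 kcal/mol and -1.1 kcal/mol, with a median of -1.3 kcal/mol: this step lies inside that span. A next step of this class computed alike: its barrier at B3LYP-D3(BJ)/def2-SVP plus the class's median, give or take 0.3 kcal/mol, is what to expect at B3LYP-D3(BJ)/def2-TZVP: it held in eight of ten or more of these steps. For this step the sum is 47.5 kcal/mol and the barrier at B3LYP-D3(BJ)/def2-TZVP 47.4 kcal/mol: 0.1 kcal/mol apart, within the allowance.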